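`C/[C:7](C(=O)C(F)(F)F)=[S+:4]\[O-:6].CS[CH:8]=[CH2:2]`

Start with the ring of five atoms in which the bonds change, C7, S4, O6, C8 and C2, and with the reaction as drawn: `C/[C:7](C(=O)C(F)(F)F)=[S+:4]\[O-:6].CS[CH:8]=[CH2:2]>>CS[C@H:8]1[O:6][S:4][C@:7](C)(C(=O)C(F)(F)F)[CH2:2]1`. As drawn, from left to right, this step is a 1,3-dipolar cycloaddition of a sulfine (a thiocarbonyl oxide) to an alkene. This sulfine has two forms, and this step starts from the one with the larger group on carbon across from the oxygen; its barrier and reaction energy count from that form alone. Partner A is `C/[C:7](=[S+:4]\[O-:6])C(=O)C(F)(F)F`, which bears S4, O6 and C7, and partner B is `[CH2:2]=[CH:8]SC`, which bears C2 and C8.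

Now read the drawing with me. Two bonds have to form, C7-C2 and O6-C8, and they close the ring. C7-S4 drops to a single bond, and C2-C8 drops to a single bond as well. Look next at what sits on the reacting atoms. C7 carries a methyl group and a carbonyl group bearing a trifluoromethyl group. C8 carries the methylthio group, and C2 is a methylene end. What does the saddle point look like? Which partner gives electrons? And how high is the climb?

How long are the new bonds at that point? The optimised structure has 2.06 Å for C7-C2 and 2.36 Å for O6-C8 at the transition state. For comparison, you find a C7-C2 distance of 1.55 Å at the product end of the path and an O6-C8 distance of 1.43 Å.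

Lengths alone leave you short of a measure of progress. By bond order is meant the Wiberg bond order in the IAO basis, by charge the IAO charge, at B3LYP-D3(BJ)/def2-SVP. With that measure, the saddle point has a C7-C2 bond order of 0.47 at the transition state and an O6-C8 bond order of 0.25. The two drawn double bonds stand at a C7-S4 bond order of 1.14 and a C2-C8 bond order of 1.41. How far has each new bond travelled? C7-C2 has made 49% of its change in bond order, and O6-C8 has made 26% of its change in bond order. Which of them moves ahead? Along the path C7-C2 changes before O6-C8. And where does this point lie between the two ends? The saddle point is early, and along the path the bonds change in one stage.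

Which partner gives electrons, then? Partner B has given up 0.25 e of charge at the transition state, and partner A has taken up 0.25 e of charge at the transition state. Among the frontier orbitals, the gap from the HOMO of partner B to the LUMO of partner A at B3LYP-D3(BJ)/def2-SVP, 2.0 eV, is smaller than the gap from the HOMO of partner A to the LUMO of partner B at B3LYP-D3(BJ)/def2-SVP, 7.7 eV.

Now the climb. Here the level is ωB97M-V/def2-TZVP//B3LYP-D3(BJ)/def2-SVP in the gas phase, energies are told in electronic energy and a barrier is measured from the complex of the two partners, save where something else is named. The calculation gives a 23.3 kcal/mol barrier above the complex of the two partners, in electronic energy at ωB97M-V/def2-TZVP//B3LYP-D3(BJ)/def2-SVP in the gas phase.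

What does it cost to bend each partner into shape? The electronic distortion energy of partner B at B3LYP-D3(BJ)/def2-SVP in the gas phase, 7.9 kcal/mol, is smaller than that of partner A, 20.0 kcal/mol. The two bent partners then meet with an electronic interaction energy of -22.4 kcal/mol between the two distorted partners at the transition state at B3LYP-D3(BJ)/def2-SVP in the gas phase.

Where does the step end? Its end comes with a -27.6 kcal/mol reaction energy between the minima at the two ends of the path, in electronic energy at ωB97M-V/def2-TZVP//B3LYP-D3(BJ)/def2-SVP in the gas phase.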